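`C[C:9]#[N+:7][N-:2]c1ccccc1.CCO[C:1]#[CH:5]`

A methyl group sits on C9 and a phenyl group on N2 of `C[C:9]#[N+:7][N-:2]c1ccccc1`, a chain of three atoms in which C9 is triple-bonded to N7 and N7 is singly bonded to N2. N7 stands between the two ends and bears no group of its own; it carries a formal positive charge, and N2 carries a formal negative charge. The partner `CCO[C:1]#[CH:5]` is ethoxyethyne: an ethoxy group is attached through its oxygen to C1, and C5, the other carbon of the triple bond, carries one hydrogen. The two ends of the chain add across this triple bond, and no bond breaks. Two bonds form: C9-C1 joins the methyl-bearing carbon to the ethoxy-bearing carbon, and N2-C5 joins the phenyl-bearing nitrogen to the hydrogen-bearing terminal carbon. C9-N7 drops to a double bond, C1-C5 drops to a double bond in the same step, and the formal charges on N7 and N2 are gone. The product `CCO[c:1]1[c:9](C)[n:7][n:2](-c2ccccc2)[cH:5]1` is neutral at every atom and contains a new five-membered ring with two adjacent nitrogens. We have computed 31 reactions of this reaction's class ourselves and counted them into a card (the numbers of one class's reactions, counted together); as drawn, each of them is a 1,3-dipolar cycloaddition of a nitrile imine to an alkyne; all of them pair a nitrile imine with a terminal alkyne; where a reaction has more than one path, the card counts the one that bonds the substituted carbon of the alkyne to the carbon end of the dipole. All energies here are electronic, at ωB97M-V/def2-TZVP//B3LYP-D3(BJ)/def2-SVP in the gas phase, and a barrier is measured from the complex of the two partners. Half of the card's barriers lie under 12.0 kcal/mol, half over it; the middle eight tenths reach from 9.3 kcal/mol to 14.0 kcal/mol. On its own members, one left out at a time, the card's estimate errs by 1.7 kcal/mol on the mean and stays within two kcal/mol for 65% of them. The other members' median gives this reaction 12.0 kcal/mol. This reaction's own calculation finds a barrier of 11.6 kcal/mol. This reaction's barrier falls inside the span of eight of ten of the card's barriers. The estimate stands 0.4 kcal/mol too high, which is smaller than the 1.7 kcal/mol that the card errs by on the mean. At the saddle point, C9-C1 spans 2.32 Å to 2.47 Å over the card's middle eight tenths, is estimated at 2.38 Å and calculated at 2.27 Å; N2-C5 spans 2.27 Å to 2.48 Å over the card's middle eight tenths, is estimated at 2.39 Å and calculated at 2.55 Å.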